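Here is the step we will work through today, and I want you to read it slowly: `O=[c:6]1[o:4][n:9][c:3]([CH2:1]CC2CCC2)[o:8]1>>O=[C:6]=[O:4].C1CC(C[CH2:1][N:9]=[C:3]=[O:8])C1`. The forecaster reasoned that the ring would open by losing carbon dioxide while the alkyl group walked from carbon onto the neighbouring nitrogen.

The step drawn here, read from left to right, is a loss of carbon dioxide from a dioxazolone to an isocyanate (the Lossen type).

What can you read off the drawing for yourself? You see a five-membered ring with a carbonyl group outside it and a side chain that ends in a cyclobutane ring. Go round the ring and you meet C6, O4, N9, C3 and O8, and O8 is joined back to C6. C6 bears the carbonyl oxygen. C3 bears the chain through its methylene carbon C1. Now count what has to happen. Three bonds must break, namely C1-C3, N9-O4 and C6-O8. One bond forms, C1-N9. C3-O8 rises to a double bond in the isocyanate, and O4-C6 rises to a double bond in carbon dioxide. Notice that the carbonyl oxygen stays on C6 throughout, and that O4 joins it there to make carbon dioxide. Keep those bonds in front of you for everything that comes.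

How high should such a step be? The forecaster reasoned that a primary carbon would give limited support to the partial positive charge it carries while bridging. The forecaster argued that this would keep the barrier up. It thought that the weak nitrogen-oxygen bond and the departing carbon dioxide would hold the climb within the range of ordinary thermal fragmentations. The forecaster expected the cyclobutane ring to act as a plain alkyl substituent.

And what should the saddle point look like? The forecaster expected the ring bonds N9-O4 and C6-O8 to be advanced at that stage. The alkyl shift should trail them. C1-C3 should be stretched there, and C1-N9 should be still long. The forecaster concluded that the transition state would be central.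

Now turn to the calculation. How high is the climb? Energies are given in electronic energy at ωB97X-D/def2-TZVP//B3LYP-D3(BJ)/def2-SVP in the gas phase, unless something else is named, and a barrier is counted from the minimum at the reactant end of the path. The calculation gives a 43.0 kcal/mol barrier in electronic energy above the minimum at the reactant end of the path at ωB97X-D/def2-TZVP//B3LYP-D3(BJ)/def2-SVP in the gas phase. The blind forecast of 38.0 kcal/mol for the barrier in electronic energy above the minimum at the reactant end of the path at ωB97X-D/def2-TZVP//B3LYP-D3(BJ)/def2-SVP in the gas phase came out 5.0 kcal/mol too low. For the whole step it has a -41.8 kcal/mol reaction energy in electronic energy between the minima at the two ends of the path at ωB97X-D/def2-TZVP//B3LYP-D3(BJ)/def2-SVP in the gas phase.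

Now the geometry, and keep your eye on one bond at a time. Take the forming bond: the optimised structure has C1-N9 measuring 2.20 Å at the transition state, beside C1-N9 measuring 1.44 Å at the product end of the path. The blind forecast of 2.15 Å for C1-N9 at the transition state came out 0.05 Å too short, which counts as a hit.

Where does that leave the bond that C1 must give up? The reactant end has C1-C3 measuring 1.48 Å at the reactant end of the path, and the transition state has C1-C3 measuring 1.57 Å at the transition state. The forecast of 1.95 Å for C1-C3 came out 0.38 Å too long.

What about the ring? It starts with N9-O4 measuring 1.41 Å at the reactant end of the path and C6-O8 measuring 1.38 Å. The transition state has N9-O4 measuring 1.94 Å at the transition state and C6-O8 measuring 2.19 Å.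

How far has each bond come? By bond order is meant the Wiberg bond order in the IAO basis, by charge the IAO charge, at B3LYP-D3(BJ)/def2-SVP. C1 carries a bond order of 0.82 for C1-C3 at the transition state and a bond order of 0.15 for C1-N9. Of the two ring bonds, the bond order of N9-O4 at the transition state, 0.34, is larger than that of C6-O8, 0.17. Two other bonds change only in order, and the transition state has a bond order of 1.52 for C3-O8 at the transition state and a bond order of 1.69 for O4-C6.

What do the ring oxygens carry? O8 has -0.30 e on O8 at the reactant end of the path, and then -0.48 e on O8 at the transition state. O4 has -0.22 e on O4 at the reactant end of the path, and then -0.30 e on O4 at the transition state.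

Now the progress of each bond. C1-N9 has made 14% of its change in bond order, and C1-C3 has made 20% of its change in bond order. In the ring, N9-O4 has made 66% of its change in bond order, and C6-O8 has made 83% of its change in bond order. At the transition state, C6-O8 is further along than C1-N9, and N9-O4 is further along than C1-C3 at the transition state. Along the path the bonds change in one stage. The step has a synchronicity of 0.58 at the transition state. On average the four forming and breaking bonds stand at 46% of their change in bond order at the transition state. The blind forecast that the transition state would be central holds: the saddle point is central.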